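The bonds at stake in `O=[N+]([O-])c1ccc([C:9]2=[CH:1][C:4](=O)[C@H:8]2F)cc1>>O=[N+]([O-])c1ccc(/[C:9]([CH:1]=[C:4]=O)=[CH:8]\F)cc1` are C4-C8, C4-C1, C9-C8 and C1-C9. The step drawn here, read from left to right, is an electrocyclic ring opening of a cyclobutenone to a vinylketene.

The reactant is a four-membered ring ketone with one carbon-carbon double bond in its ring. That ring runs from C9 to C1, on to C4, on to C8 and back to C9. The double bond lies between C9 and C1, and the other three ring bonds, C1-C4, C4-C8 and C8-C9, are drawn single. C4 is the carbonyl carbon. C1 bears one hydrogen. C9 bears a para-nitrophenyl group, whose nitro group is drawn with a positive nitrogen and a negative oxygen, and the molecule is neutral overall. C8 is the stereocentre of the reactant: it bears fluorine and one hydrogen, and it stands between the carbonyl carbon C4 and the aryl-bearing carbon C9.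

C4-C8 breaks, and this opens the ring. In the same step, C4-C1 rises to a double bond, C9-C8 rises to a double bond, and C1-C9 drops to a single bond. None of these changes touches the benzene ring or the nitro group, and the product is an isomer of the reactant.

The product is an open chain. C4 is now the middle carbon of a ketene, double-bonded to C1 and to its oxygen. C8 is now an alkene carbon bearing fluorine and one hydrogen, and its stereocentre is gone. The fluorine is drawn on the same side of the new double bond as the aryl group.

Electronic energies in the gas phase, barriers from the reactant at its lowest located minimum; both levels on geometries from B3LYP-D3(BJ)/def2-SVP. From B3LYP-D3(BJ)/def2-SVP to B3LYP-D3(BJ)/def2-TZVP this step's barrier goes from 22.0 kcal/mol to 21.4 kcal/mol: by -0.6 kcal/mol. That move has a median of -1.3 kcal/mol in its class (578 steps computed alike) and runs from -2.1 kcal/mol to -0.7 kcal/mol in eight of ten: this step lies over the upper end of that span. A next step of this class computed alike: its barrier at B3LYP-D3(BJ)/def2-SVP plus the class's median, give or take 0.8 kcal/mol, is what to expect at B3LYP-D3(BJ)/def2-TZVP: it held in eight of ten or more of these steps. This step's own sum, 20.7 kcal/mol, misses its barrier at B3LYP-D3(BJ)/def2-TZVP by 0.7 kcal/mol: within the allowance.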